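In the step `C[O:8][C@H:5](C)[C@@:7](C)(N)[CH:2](C)C>>C[O:8][C@@:7](C)(N)[C@H:5](C)[CH:2](C)C`, in which ring of atoms do the bonds change, and how far and which way is the barrier corrected, on this step and on a further step of its class?

At the saddle point the reacting atoms C2, C5, C7 and O8 form a ring of four atoms. In this step a carbon-carbon bond forms, a carbon-oxygen bond forms, a carbon-carbon bond breaks and a carbon-oxygen bond breaks; the steps of its class, steps that start from one molecule, taken from two public data sets and computed anew, all share this pattern of bonds between the same elements. Of a structure only the changing bonds, and which of them have an atom in common, decide on membership; 10 non-hydrogen atoms is the largest member's size.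

The reactant `C[O:8][C@H:5](C)[C@@:7](C)(N)[CH:2](C)C` is an open chain of carbon atoms that carries a methoxy group and a primary amino group. O8 is the oxygen of the methoxy group, and it is bonded to C5. Beside that oxygen, C5 bears one methyl group and one hydrogen, and it is bonded to C7. C7 has four non-hydrogen neighbours and no hydrogen: a methyl group, the amino group, C5 and C2. C2 is the central carbon of an isopropyl group: it bears two methyl groups and one hydrogen, and its fourth bond goes to C7. C5 and C7 are both drawn as stereocentres.

Two bonds break and two bonds form, and they fall into two pairs, each with one atom in common. At C2, C7-C2 breaks and C5-C2 forms. At O8, C5-O8 breaks and C7-O8 forms.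

The product `C[O:8][C@@:7](C)(N)[C@H:5](C)[CH:2](C)C` is an isomer of the reactant. In it C7 bears the methoxy group beside its methyl group and the amino group, which places oxygen and nitrogen on one carbon. C5 now bears the isopropyl group beside its methyl group and its hydrogen.

The two barriers told here count from the minimum at the reactant end of the path; in this class one molecule passes through the saddle point; all at B3LYP-D3(BJ)/def2-SVP, geometries and harmonic frequencies too, as an ideal gas at 298.15 K and 1 atm. To reach a free energy of activation the electronic barrier is corrected for zero-point energy, for thermal enthalpy and, through minus the temperature times its change, for entropy. This step's barrier is 81.8 kcal/mol in electronic energy and 75.3 kcal/mol in free energy: a correction of -6.5 kcal/mol. 92 of this class's steps give a median correction of -4.9 kcal/mol; their middle four fifths span -6.5 kcal/mol to -2.4 kcal/mol; the step told here lies at the lower end of that range. On a further step of the class take 4.9 kcal/mol off the electronic barrier and keep a margin of 2.5 kcal/mol: that held in at least four of five counted steps. Here: 81.8 kcal/mol less 4.9 kcal/mol leaves 76.9 kcal/mol, against 75.3 kcal/mol computed: 1.6 kcal/mol apart, inside the margin. B3LYP-D3(BJ)/def2-SVP puts this step's electronic barrier too low: on the same geometries ωB97M-V/def2-TZVP gives 89.7 kcal/mol.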